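A: On seeing the structures the forecaster thought of a shift of the formyl carbon from one carbon to another. Here is the reaction: `C[C@H:8]1C[C@H:1]1[CH2:5][CH:7]=O>>C[C@@H:8](C[CH:1]=[CH2:5])[CH:7]=O`.

B: Let me read the drawing myself. The reactant `C[C@H:8]1C[C@H:1]1[CH2:5][CH:7]=O` holds a three-membered ring. C8 carries a methyl group and C1 carries the side chain. In that chain C5 is a methylene group and C7 is the aldehyde carbon.

A: And the product `[CH2:5]=[CH:1]C[C@H:8](C)[CH:7]=O` is an open chain. C8-C7 forms. C8-C1 breaks, and that opens the ring. C5-C7 breaks. C1-C5 rises to a double bond.

B: So the reacting atoms C7, C5, C1 and C8 make a ring of four at the saddle point. What did the forecaster make of that?

A: The forecaster reasoned that a shift within four centres should be costly. It thought the migrating carbon would have to bridge C5 and C8 at once. The forecaster judged that only the carbonyl group on C7 could help the stretched bonds. It expected the barrier to stand above that of ordinary pericyclic steps.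

B: And the look of the transition state?

A: The forecaster argued that both bonds to C7 should be engaged for the shift to occur. It therefore expected a central transition state. It guessed a stretched C5-C7 and a forming C8-C7 at roughly equal distances from the migrating carbon.

B: Then geometry comes next. What does the calculation give for the three bonds?

A: The saddle point has C8-C7 at 1.99 Å and C8-C1 at 2.08 Å and C5-C7 at 1.68 Å at the transition state. For the ends of the scale, the calculation gives a C5-C7 distance of 1.52 Å in the reactant as the data set optimised it and a C8-C7 distance of 1.52 Å in the product as the data set optimised it.

B: What about the mode at that saddle point?

A: The calculation gives a single imaginary frequency of 755i cm-1.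

B: Lengths are one measure. How do you count what has changed in each bond?

A: A word on definitions: charges are IAO charges and bond orders are Wiberg bond orders in the IAO basis, at B3LYP-D3(BJ)/def2-SVP on the data set's geometries. With these the calculation gives a bond order of 0.54 for C8-C7 at the transition state, a bond order of 0.26 for C8-C1 and a bond order of 0.73 for C5-C7.

B: And as shares of each bond's own change?

A: For the bond to the migrating carbon that forms, C8-C7 stands at 55% of its change in bond order. For the two bonds that break, C8-C1 stands at 73% of its change in bond order, and C5-C7 stands at 27% of its change in bond order.

B: How do the two bonds to C7 compare?

A: At the transition state, C5-C7 is less advanced than C8-C7. On the two breaking bonds, C8-C1 is further along than C5-C7 at the transition state.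

B: And C1-C5?

A: There the calculation gives a bond order of 1.19 for C1-C5 at the transition state.

B: Is there an overall figure?

A: Yes: the three forming and breaking bonds have made 52% of their change in bond order on average.

B: Do the charges say anything about the four atoms?

A: On the ring carbon that keeps the chain, the calculation gives a charge of -0.12 e on C1 in the reactant as the data set optimised it and a charge of 0.03 e on C1 at the transition state. On the aldehyde carbon it gives a charge of 0.27 e on C7 in the reactant as the data set optimised it and a charge of 0.19 e on C7 at the transition state.

B: Now the energies. State your convention.

A: Here energies are given in electronic energy at B97-D3/def2-mSVP in the gas phase, unless something else is named, and a barrier is counted from the reactant as the data set optimised it.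

The energies at B97-D3/def2-mSVP are those of the data set of Grambow, Pattanaik and Green; the set checked that the motion of the imaginary mode fits the bonds that change and reports no path followed down from the saddle point; bond orders, charges and any energy named at B3LYP-D3(BJ)/def2-SVP are ours, on the data set's geometries.

B: How high is the climb?

A: The calculation gives a 60.1 kcal/mol barrier in electronic energy at B97-D3/def2-mSVP in the gas phase (above the reactant as the data set optimised it).

B: And the two sides against each other?

A: It gives a reaction energy of -5.7 kcal/mol in electronic energy at B97-D3/def2-mSVP in the gas phase (between the two sides as the data set optimised them).

B: The way back, then?

A: For that direction the calculation gives a reverse barrier of 65.7 kcal/mol in electronic energy at B97-D3/def2-mSVP in the gas phase (above the product as the data set optimised it).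

B: Go through the guesses one at a time. The barrier?

A: On the barrier, the blind forecast of 55.0 kcal/mol for the barrier in electronic energy at B97-D3/def2-mSVP in the gas phase (above the reactant as the data set optimised it) came out 5.1 kcal/mol too low.

B: The place of the transition state?

A: On that point, the blind forecast that the transition state would be central holds: this is a central transition state.

B: The forming bond?

A: On its length, the blind forecast of 2.20 Å for C8-C7 at the transition state came out 0.21 Å too long.

B: And the bond from which the formyl carbon departs?

A: On its length, the forecast of 2.10 Å for C5-C7 came out 0.42 Å too long. A second calculation, at the more reliable ωB97M-V/def2-TZVP//B3LYP-D3(BJ)/def2-SVP, gives this step a forward barrier of 70.9 kcal/mol.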